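The cyclopropyl member: `Br[C:8]([CH:7]=[CH2:5])=[CH2:1].C1CC1[CH:6]=[O:3]>>Br[C:8]1=[CH:7][CH2:5][C@H:6](C2CC2)[O:3][CH2:1]1`

The methyl member: `Br[C:8]([CH:7]=[CH2:5])=[CH2:1].C[CH:6]=[O:3]>>C[C@H:6]1[CH2:5][CH:7]=[C:8](Br)[CH2:1][O:3]1`

As drawn, from left to right, either reaction is a hetero-Diels-Alder reaction of a diene with a heterodienophile.

One change between the two structures: the group on C6 of the aldehyde, a cyclopropyl ring in the cyclopropyl member and a methyl group in the methyl member. Everything else is shared. The diene in both is the same bromobutadiene, a chain of four carbons running C1, C8, C7, C5, with double bonds C8-C1 and C5-C7 and the bromine on C8. Its partner is cyclopropanecarbaldehyde in the cyclopropyl member and acetaldehyde in the methyl member, each with the carbonyl C6-O3 and one hydrogen on C6. Two bonds form in both reactions: C5-C6 joins one end of the diene to the carbonyl carbon, and C1-O3 joins the other end to the carbonyl oxygen. No bond breaks as drawn. C6-O3, C8-C1 and C5-C7 each drop to a single bond, and C7-C8 rises to a double bond. The varied group sits directly on C6, a reacting atom and one end of the new C5-C6 bond. Each product is a dihydropyran, a six-membered ring of O3, C1, C8, C7, C5 and C6, with the bromine still on C8. In it, C6 is a stereocentre that carries the varied group outside the ring.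

No lower barrier is named where the two lie within 1.0 kcal/mol; the numbers compared are barriers at B3LYP-D3(BJ)/def2-SVP in the gas phase; no structure is optimised anew for the other kind of energy: geometries and harmonic frequencies are those of B3LYP-D3(BJ)/def2-SVP; the zero of both barriers is the separated molecules; 298.15 K and 1 atm, ideal gas, are the conditions of the free energies; from two separated molecules a barrier in free energy also counts the free motion that is lost when the two move as one at the saddle point, which the electronic energy leaves out.

In electronic energy the barrier is 24.4 kcal/mol for the cyclopropyl member and 22.0 kcal/mol for the methyl member: the two lie 2.4 kcal/mol apart, and the methyl member has the lower barrier.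

The cyclopropyl member comes to a barrier of 39.4 kcal/mol in free energy, the methyl member to one of 37.5 kcal/mol: the two lie 1.9 kcal/mol apart, and the methyl member has the lower barrier.

With the change of the kind of energy the cyclopropyl member's barrier moves by +15.0 kcal/mol and the methyl member's by +15.5 kcal/mol; with its sign, as the methyl member's barrier less the cyclopropyl member's, the gap reads -2.4 kcal/mol and then -1.9 kcal/mol: a move of 0.5 kcal/mol.

With 509 pairs of 516 reactions of this class counted, by size, the median move is 15.2 kcal/mol for a barrier and 0.4 kcal/mol for a gap, and eight gaps of ten move by 0.7 kcal/mol or less; where the gap is called in electronic energy, in 357 pairs, the order holds in free energy in 325, turns in none and is too close to call in 32; this pair is among those counted.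

Where a further pair of the class comes in, take the gap in electronic energy as the estimate of the gap in free energy, usually to within 0.7 kcal/mol; against a gap's 0.4 kcal/mol, a barrier's own median move is 15.2 kcal/mol: twice as much or more; what is counted is how the change of the kind of energy carries through a pair, not the error of the harmonic treatment.

For this pair the gap's move is 0.5 kcal/mol: within the 0.7 kcal/mol of eight in ten; the order of the two holds, with the methyl member the lower in electronic energy as in free energy.

How often such an estimate holds was counted on some computed cases of the class; for further cases it may hold less often.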